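Bonds to make and bonds to thin out, by label, read from `Brc1ccc([C:1]#[N+:8][S-:2])cc1.CC(C)(C)[C:9]#[CH:7]>>CC(C)(C)[c:9]1[s:2][n:8][c:1](-c2ccc(Br)cc2)[cH:7]1`: C1-C7 forms, S2-C9 forms, C1-N8 drops to a double bond, C7-C9 drops to a double bond, and none of the four comes apart outright. The step drawn here, read from left to right, is a 1,3-dipolar cycloaddition of a nitrile sulfide to an alkyne.

Now the molecules, one at a time. The nitrile sulfide is `Brc1ccc([C:1]#[N+:8][S-:2])cc1`. Its three-atom chain runs from C1 through N8 to S2. C1 carries a phenyl ring with a bromine para to the point of attachment, and a triple bond ties C1 to N8 as drawn. N8 has the formal plus charge and S2 the formal minus charge, with a single bond between them. S2 is the end of the molecule and bears nothing else.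

The partner is `CC(C)(C)[C:9]#[CH:7]`, a terminal alkyne. C7 is the terminal carbon and carries one hydrogen. C9 is the internal alkyne carbon and carries the tert-butyl group. A triple bond joins C7 and C9 as drawn.

Pairing of the ends, as drawn: C1, the carbon end of the chain, meets C7, the alkyne carbon with the hydrogen. S2, the sulfur end, meets C9, the alkyne carbon with the tert-butyl group. The nitrogen-sulfur bond stays single in the drawing, and the bromophenyl and tert-butyl groups stay as they are.

The product is `CC(C)(C)[c:9]1[s:2][n:8][c:1](-c2ccc(Br)cc2)[cH:7]1`. New in it is a five-membered ring of one sulfur, one nitrogen and three carbons, closed by C1-C7 and S2-C9, and the formal charges are gone. C1 now bears the bromophenyl ring, C7 its hydrogen, C9 the tert-butyl group, and S2 is bonded to N8 and C9.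

Both barriers count from the separated molecules, at B3LYP-D3(BJ)/def2-SVP, with geometries and harmonic frequencies of that level, as ideal gases at 298.15 K and 1 atm each; in this class two molecules meet at the saddle point. A Gibbs free energy of activation adds to the electronic barrier the changes in zero-point energy, thermal enthalpy and, times minus the temperature, entropy. In electronic energy 6.4 kcal/mol, in free energy 18.1 kcal/mol: this reaction's correction comes to +11.7 kcal/mol. Two molecules become one unit at the saddle point, so free motion turns into vibration: the entropy term alone comes to +11.5 kcal/mol. 337 reactions counted for the class: a median correction of +12.0 kcal/mol, four in five between +10.6 kcal/mol and +13.8 kcal/mol; here it lies inside that range. Among these reactions a correction of +12.0 kcal/mol brought the electronic barrier to the one in free energy, within a margin of 1.8 kcal/mol, in at least four cases in five. 6.4 kcal/mol plus 12.0 kcal/mol makes 18.4 kcal/mol; computed: 18.1 kcal/mol; the gap, 0.3 kcal/mol, lies inside the margin.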